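`COC(OC)[C:9]1=[CH:2][C:6](=O)[C@H:4]1C`

A methyl group sits on C4, and C4 also carries a hydrogen. The dimethoxymethyl group sits on C9, right next to it. C6 is the carbonyl carbon, and C2 carries a single hydrogen and lies between C6 and C9. The starting material is a four-membered ring ketone with one double bond in the ring. The reaction as drawn is `COC(OC)[C:9]1=[CH:2][C:6](=O)[C@H:4]1C>>COC(OC)/[C:9]([CH:2]=[C:6]=O)=[CH:4]\C`. As drawn, from left to right, this step is an electrocyclic ring opening of a cyclobutenone to a vinylketene. Reading the two sides against each other, C6-C4 breaks, C2-C9 drops to a single bond, C9-C4 rises to a double bond and C6-C2 rises to a double bond. C6 keeps its oxygen, C4 keeps its methyl group and C9 keeps the dimethoxymethyl group.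

Three guesses would come from the structures alone: the height of the barrier, the position of the transition state and the shape of the path. The forecaster judged the height from how rings of this kind generally behave, and it thought a small alkyl group at the breaking carbon with no strong donor at the ketene end would fix the figure. The forecaster reasoned that a reaction close to thermoneutral should have its transition state about midway. The forecaster expected the single bond to be partly broken and the double bonds partly shifted at the saddle. The forecaster pictured the cleavage and the rotations as one continuous motion, so the path should run in one stage with no intermediate.

For what follows, the level is B3LYP-D3(BJ)/def2-SVP in the gas phase and the energies are given in electronic energy, unless something else is named; a barrier is counted from the minimum at the reactant end of the path. Likewise, the charges are IAO charges and the bond orders are of Wiberg's kind, in the IAO basis. The bond to watch along the path is C6-C4, which joins the carbonyl carbon to the carbon with the methyl group. At 4% of the stretch of the path in which the bonds change the electronic energy at B3LYP-D3(BJ)/def2-SVP in the gas phase is 11.8 kcal/mol above the minimum at the reactant end of the path, with C6-C4 at 1.67 Å (bond order 0.85).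

Where does the transition state lie? The transition state comes at 53% of the stretch of the path in which the bonds change. The blind forecast that the transition state would be central holds: judged by how far the bond change has come at the transition state, 54% (under 40% early, over 60% late), the transition state is central; the per cent of the stretch says where it lies on the way, which is another measure. And where is the midpoint of the change in the bond that breaks? C6-C4 reaches half of its change at 50% of the stretch of the path in which the bonds change.

The climb comes out as a barrier in electronic energy above the minimum at the reactant end of the path at ωB97M-V/def2-TZVP//B3LYP-D3(BJ)/def2-SVP in the gas phase that comes to 27.9 kcal/mol. Beside it stands a barrier in electronic energy above the minimum at the reactant end of the path at B3LYP-D3(BJ)/def2-SVP in the gas phase that comes to 24.3 kcal/mol. The blind forecast of 29.0 kcal/mol for the barrier in electronic energy above the minimum at the reactant end of the path at B3LYP-D3(BJ)/def2-SVP in the gas phase came out 4.7 kcal/mol too high. As to the shape of the path, the blind forecast that the path would run in one stage holds: the path runs in one stage.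

Now C6-C4 once more, beyond the transition state. At 76% of the stretch of the path in which the bonds change the electronic energy at B3LYP-D3(BJ)/def2-SVP in the gas phase is 19.0 kcal/mol above the minimum at the reactant end of the path, with C6-C4 at 2.28 Å (bond order 0.21). At 76% of that stretch the path is not yet at its end: the energy there lies 21.7 kcal/mol above the minimum at the product end of the path. The calculation gives a reaction energy of -2.7 kcal/mol in electronic energy between the minima at the two ends of the path at B3LYP-D3(BJ)/def2-SVP in the gas phase.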